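What happens to the atoms of this molecule when it comes apart, and what sits at the atoms that react?

Start with the drawing, `C[N+:4](C)([O-:1])[CH2:9][CH2:6]C(F)(F)C(F)(F)F>>C[N:4](C)[OH:1].FC(F)(F)C(F)(F)[CH:6]=[CH2:9]`, and with the groups at its reacting atoms. As drawn, from left to right, this step is a Cope elimination.

The reactant, `C[N+:4](C)([O-:1])[CH2:9][CH2:6]C(F)(F)C(F)(F)F`, is a tertiary amine oxide. N4 bears a formal positive charge and two methyl groups, and O1, bonded to N4, bears a formal negative charge. N4 also holds a two-carbon chain. C9 is the methylene carbon bonded to N4, and C6 is the methylene carbon beyond it, which carries H6 and a pentafluoroethyl group. All five fluorines stand on that group, none on C6 or C9.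

The product side holds two separate molecules. One is `C[N:4](C)[OH:1]`, dimethylhydroxylamine, neutral at N4 and at O1. The other is `[CH2:9]=[CH:6]C(F)(F)C(F)(F)F`, a terminal alkene. H6-O1, the new bond on the product side, joins the two ends of the chain O1, N4, C9, C6, H6. Gone from the reactant are H6-C6 and C9-N4, and the loss of C9-N4 is what separates the two product molecules. C6-C9 rises to a double bond.

In this class one molecule becomes two; for both reaction energies the reactant side's energy is taken off the product side's: a difference between the separate, relaxed molecules of the two sides; energies, geometries and harmonic frequencies alike come from B3LYP-D3(BJ)/def2-SVP, gas phase; each species counts as an ideal gas at 1 atm, 298.15 K. The electronic reaction energy of this step, 10.1 kcal/mol, becomes -6.6 kcal/mol in free energy: the correction amounts to -16.7 kcal/mol. -13.7 kcal/mol is the entropy term by itself: splitting one molecule into two trades vibration for translation and rotation; beside the entropy term stands -3.0 kcal/mol of zero-point energy and thermal enthalpy. Leaving the class aside and counting all 8,144 computed steps in which one molecule becomes two, none larger than 24 non-hydrogen atoms, the median correction is -15.1 kcal/mol, four in five from -17.1 kcal/mol to -13.3 kcal/mol; for a similar step of a class not counted here: take 15.1 kcal/mol off its electronic reaction energy; margin 2.0 kcal/mol. The margin is too narrow for some kinds of splitting, though, which take off about 18 kcal/mol. Set apart as this class, 66 counted steps show a median correction of -17.1 kcal/mol, with -18.4 kcal/mol to -16.2 kcal/mol for four in five; the step told here stands inside that range. To estimate the reaction energy in free energy of a further step of this class, take 17.1 kcal/mol off its electronic reaction energy and allow 1.3 kcal/mol, as far as that range reaches from the median; both margins are on the correction between the two kinds of energy, neither on the level's own error. On this step the coarser rule gives -5.0 kcal/mol against -6.6 kcal/mol computed: 1.6 kcal/mol apart, inside the coarser rule's margin of 2.0 kcal/mol. Worked with the class's median, 10.1 kcal/mol less 17.1 kcal/mol comes to -7.0 kcal/mol, 0.4 kcal/mol from the computed -6.6 kcal/mol, inside the class's margin of 1.3 kcal/mol; on this step the class's rule is the closer of the two.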